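Read as drawn, the diene `[CH:1]1=[CH:4]C[CH:6]=[CH:2]1` is a five-membered carbocycle in which one methylene group ties together C4 and C6, the two ends of the conjugated unit C4-C1-C2-C6. The partner `[CH2:7]=[CH:9]C(=O)NC` is an alkene, C7-C9, with an unsubstituted methylene end at C7 and an N-methyl amide group attached through its carbonyl carbon to C9. The labelled equation is `C1[CH:4]=[CH:1][CH:2]=[CH:6]1.CNC(=O)[CH:9]=[CH2:7]>>CNC(=O)[C@@H:9]1[C@H:6]2C[C@H:4]([CH:1]=[CH:2]2)[CH2:7]1`. Two new bonds appear in the product `CNC(=O)[C@H:9]1[CH2:7][C@H:4]2[CH:1]=[CH:2][C@@H:6]1C2`: C4-C7 forms and C6-C9 forms. Within the diene, C4-C1 drops to a single bond, C2-C6 drops to a single bond, and C1-C2 rises to a double bond. In the alkene, C7-C9 drops to a single bond. The product is thus a bridged bicycle that carries the amide group on C9, next to the bridgehead C6.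

At the saddle point the reacting atoms form a ring of six atoms. The located arrangement is endo, with the alkene partner s-cis. All stationary points, the saddle point and the minima on both sides, were optimised at B3LYP-D3(BJ)/def2-SVP, and every other level discussed below is a single point on those geometries.

What remains open is quantitative. How high is the barrier at the level that produced the geometries? By how much does the number differ at each of the other levels? Does the reaction energy differ as well?

A convention is needed at this point: barriers are counted from the separated molecules; unless something else is named they are given in electronic energy, in the gas phase, at B3LYP-D3(BJ)/def2-SVP. At the geometries' own level the calculation finds a barrier in electronic energy above the separated molecules at B3LYP-D3(BJ)/def2-SVP in the gas phase that comes to 8.2 kcal/mol. The accompanying energy balance is a reaction energy of -27.6 kcal/mol in electronic energy between the separate, relaxed molecules of the two sides at B3LYP-D3(BJ)/def2-SVP in the gas phase.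

The next two levels share a functional and differ in basis set. One of them yields a barrier in electronic energy above the separated molecules at M06-2X/6-311+G(d,p)//B3LYP-D3(BJ)/def2-SVP in the gas phase that comes to 11.4 kcal/mol, and in electronic energy in the gas phase, the change from B3LYP-D3(BJ)/def2-SVP to M06-2X/6-311+G(d,p)//B3LYP-D3(BJ)/def2-SVP raises the barrier, counted from the separated molecules, by 3.3 kcal/mol. It is paired with a reaction energy of -29.0 kcal/mol in electronic energy between the separate, relaxed molecules of the two sides at M06-2X/6-311+G(d,p)//B3LYP-D3(BJ)/def2-SVP in the gas phase. The other returns a barrier in electronic energy above the separated molecules at M06-2X/def2-TZVP//B3LYP-D3(BJ)/def2-SVP in the gas phase that comes to 13.1 kcal/mol, and in electronic energy in the gas phase, the change from B3LYP-D3(BJ)/def2-SVP to M06-2X/def2-TZVP//B3LYP-D3(BJ)/def2-SVP raises the barrier, counted from the separated molecules, by 5.0 kcal/mol. Its balance is a reaction energy of -26.9 kcal/mol in electronic energy between the separate, relaxed molecules of the two sides at M06-2X/def2-TZVP//B3LYP-D3(BJ)/def2-SVP in the gas phase.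

For the remaining level, the energy balance is a reaction energy of -29.7 kcal/mol in electronic energy between the separate, relaxed molecules of the two sides at ωB97X-D/6-311+G(d,p)//B3LYP-D3(BJ)/def2-SVP in the gas phase. The single point on the saddle point corresponds to a barrier in electronic energy above the separated molecules at ωB97X-D/6-311+G(d,p)//B3LYP-D3(BJ)/def2-SVP in the gas phase that comes to 14.3 kcal/mol, and in electronic energy in the gas phase, the change from B3LYP-D3(BJ)/def2-SVP to ωB97X-D/6-311+G(d,p)//B3LYP-D3(BJ)/def2-SVP raises the barrier, counted from the separated molecules, by 6.1 kcal/mol.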